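`C[C:3](=[CH2:2])[C:8](F)=[CH2:5].C[CH:4]=[O:6]`

Six atoms make up the ring in which the bonds change at the exo transition state: C2, C3, C8 and C5 from one molecule, C4 and O6 from the other. The four carbons belong to the diene `C=C(C)C(=C)F`, labelled `C[C:3](=[CH2:2])[C:8](F)=[CH2:5]`. It has a double bond between C2 and C3, another between C8 and C5, and a single bond between C3 and C8. Its two ends, C2 and C5, are unsubstituted methylene carbons. The substituents sit on the inner carbons: a methyl group on C3, next to C2, and a fluorine atom on C8, next to C5. The other molecule is acetaldehyde, `CC=O`, labelled `C[CH:4]=[O:6]`. Its carbonyl carbon C4 carries a methyl group and a hydrogen atom, and O6 is bonded to C4 alone.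

The whole reaction is `C[C:3](=[CH2:2])[C:8](F)=[CH2:5].C[CH:4]=[O:6]>>C[C:3]1=[C:8](F)[CH2:5][O:6][C@H:4](C)[CH2:2]1`. Two bonds form: the new bond C2-C4 joins a methylene end of the diene to the carbonyl carbon, and the new bond C5-O6 joins the other methylene end to the carbonyl oxygen. C2-C3 drops to a single bond, as do C8-C5 and C4-O6, and C3-C8 rises to a double bond.

The product `CC1=C(F)CO[C@H](C)C1`, labelled `C[C:3]1=[C:8](F)[CH2:5][O:6][C@H:4](C)[CH2:2]1`, is a dihydropyran, a six-membered ring of five carbons and one oxygen. Its ring runs from O6 through C4, C2, C3, C8 and C5 back to O6. The methyl group stays on C3 and the fluorine atom on C8, and both now sit on the ring's double bond. C2 and C5 are ring methylene carbons, with C5 attached to the ring oxygen. The aldehyde's methyl group stays on C4, which is drawn as a stereocentre bearing that methyl group, a hydrogen atom, O6 and C2.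

For this reaction's class there is a card, counted over 54 reactions that we computed ourselves; as drawn, each is a hetero-Diels-Alder reaction of a diene with a heterodienophile, and each has a path that joins its two ends; all of them are computed here along the path that takes the exo approach, form pairings other than those of a cyclopentadiene, a furan, butadiene or a 1-substituted open-chain diene with an aliphatic aldehyde, and have 7 to 10 non-hydrogen atoms in all. A barrier counts from the separated molecules; all energies are electronic, at ωB97M-V/def2-TZVP//B3LYP-D3(BJ)/def2-SVP in the gas phase. The card's barriers have a median of 22.3 kcal/mol; eight of ten lie between 19.9 kcal/mol and 29.4 kcal/mol. As an estimate for a member left out, the median of the others has a mean absolute error of 2.8 kcal/mol; for 52% of the members it lies within two kcal/mol. For this reaction the estimate, the median of the other members, is 22.3 kcal/mol. The barrier from the calculation itself is 29.9 kcal/mol. Against the card's middle eight tenths this barrier lies over the span's upper end. At 7.6 kcal/mol too low, the estimate's miss is larger than the card's mean error of 2.8 kcal/mol. At the saddle point, C2-C4: between 1.74 Å and 2.08 Å in eight of ten of the card's reactions, 1.95 Å by the card's estimate, 2.02 Å in the calculation; C5-O6: between 2.00 Å and 2.30 Å in eight of ten of the card's reactions, 2.19 Å by the card's estimate, 2.04 Å in the calculation. Judged by how far the bond changes have come, the transition state is central.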